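`[RhH2+:6]<-1<-2(<-[P:1](CC[P:4]1(c1ccccc1)c1ccccc1)(c1ccccc1)c1ccccc1)(<-[CH2:5]=[CH:3]2CO/N=C(/C(=O)NC1CC(C)(ON=1)C)C#N)<-[OH]C`

Both sides of this step keep the hydride on Rh6 that takes no part, along with the whole chain on C3: its ether oxygen, the oxime nitrogen, the nitrile, the amide and the five-membered ring of oxygen and nitrogen with its methyl groups. Here is the step, with the alkene C3-C5 held side-on by Rh6 beside H6. `[RhH2+:6]<-1<-2(<-[P:1](CC[P:4]1(c1ccccc1)c1ccccc1)(c1ccccc1)c1ccccc1)(<-[CH2:5]=[CH:3]2CO/N=C(/C(=O)NC1CC(C)(ON=1)C)C#N)<-[OH]C>>[RhH+:6]<-1(<-[OH]C)(<-[P:4](CC[P:1]1(c1ccccc1)c1ccccc1)(c1ccccc1)c1ccccc1)[C@@H:3]([CH3:5])CO/N=C(/C(NC1CC(C)(ON=1)C)=O)C#N` What happens here is an insertion of an alkene into one rhodium-hydrogen bond of a cationic dihydride. In the starting complex Rh6 carries bis(diphenylphosphino)ethane and methanol. OrbMol v2 (a neural network potential) provided the geometries and energies. A forecaster was given a note on the starting form, the drawing and the kind of step, and no number.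

The forecaster took the rhodium for electron-poor, a cation held by a rigid chelating diphosphine, and judged that H6 could pass to C5 with little reorganisation. Hydrides opposite weak donors were mistakenly thought especially mobile (they are in fact held more tightly), and a strongly donating phosphorus opposite a site was thought to loosen the bonds there, which pointed to a small barrier. The alkene, with one substituent and little back-donation, seemed only loosely held, and the forecaster reckoned that little had to be paid to slip it. Delivery to the terminal C5 left the metal on the substituted C3 as a secondary alkyl, and the forecaster allowed some strain against the phenyl groups on phosphorus for that. The step looked downhill to the forecaster, with a carbon-hydrogen bond and a metal-carbon bond replacing a weak alkene hold and a metal-hydrogen bond. The product was short of a ligand, though, with only an agostic contact or the nearby ether oxygen to fill the open site, and the forecaster took that to limit the gain. The saddle was placed early to middling, with the metal-hydrogen bond already stretched.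

Now for the calculation, starting with how it was done. OrbMol v2 approximates ωB97M-V/def2-TZVPD; a small network trained at this level on similar steps corrected the electronic energies. The system is a cation with one charge, taken without a counterion. The measure is gas-phase electronic energy, from the first minimum. The calculation gives this step a 2.1 kcal/mol barrier. The barrier is that of a single initial conformer. The guess of 6.0 kcal/mol for the barrier proved 3.9 kcal/mol too high. The alkene starts lined up with the bond from Rh6 to H6, so no turn is in the barrier. Forms with the ligands rearranged were not computed. The second minimum sits 4.6 kcal/mol below the first. The guess for the end minus the start, -11.0 kcal/mol, lay 6.4 kcal/mol too low. One barrier of the step, forward or back, is near the error of the method. The electronic energies hold no zero-point energy, and a hydrogen moves in this step.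

Next comes the geometry, beginning with the moving hydrogen. C5-H6 forms, and Rh6-H6 and Rh6-C5 pass into an agostic contact. Rh6-H6 is 1.62 Å in the transition structure, against 1.58 Å in the reactant form and 1.88 Å in the product form. The guess of 1.72 Å for Rh6-H6 at the transition state turned out 0.10 Å too long. Rh6-C5 is 2.24 Å in the reactant form, 2.23 Å in the transition structure and 2.32 Å in the product form. The remaining distances follow the alkene carbons and then the chelate. C3-C5 measures 1.42 Å at the saddle, against 1.38 Å in the reactant form and 1.50 Å in the product form. Rh6-C3 passes from 2.16 Å at the saddle to 2.07 Å in the product form. Rh6-P4 stands at 2.34 Å at the saddle point, against 2.38 Å in the reactant form and 2.23 Å in the product form. Rh6-P1 moves from 2.27 Å in the reactant form to 2.29 Å at the transition state and to 2.34 Å in the product form. No length is given for C5-H6 at the transition state, where the method is less sure. In the product form C5-H6 measures 1.18 Å. At the end H6 and C5 are held by Rh6 in an agostic contact, which the drawing does not show.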